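`COC(=O)[C@@:4]12[C@@](C)([N+](=O)[O-])C[C@@H:7]([CH:2]=[CH:3]1)[O:1][C:9]2=O`

The bonds that have to break are C4-C9 and C7-O1, in the reaction drawn as `COC(=O)[C@@:4]12[C@@](C)([N+](=O)[O-])C[C@@H:7]([CH:2]=[CH:3]1)[O:1][C:9]2=O>>COC(=O)[C:4]1=[CH:3][CH:2]=[CH:7]C[C@]1(C)[N+](=O)[O-].O=[C:9]=[O:1]`. As drawn, from left to right, this step is a retro-Diels-Alder loss of carbon dioxide from the bicyclic adduct of a 2-pyrone and an alkene. The reactant, `COC(=O)[C@:4]12[CH:3]=[CH:2][C@H:7](C[C@]1(C)[N+](=O)[O-])[O:1][C:9]2=O`, has C4 and C7 as its two bridgehead atoms, and three bridges of two atoms each join them. One bridge is C3 and C2, linked by a double bond; one is the lactone unit of C9 and O1; the third consists of a methylene carbon on C7 and a quaternary carbon on C4. Each ring of the bicycle is six-membered. C4 bears the methyl ester group, and the quaternary carbon beside it bears a methyl group and a nitro group. C7 bears one hydrogen and O1. C9 is the lactone carbonyl carbon, bonded to C4 and O1 and doubly bonded to a second oxygen. Loss of C4-C9 and C7-O1 removes the lactone bridge as one piece, and C9 and O1 leave as `O=[C:9]=[O:1]`, in which O1-C9 rises to a double bond. What is new in `COC(=O)[C:4]1=[CH:3][CH:2]=[CH:7]C[C@]1(C)[N+](=O)[O-]` is a diene within the six-membered carbon ring: C4-C3 and C2-C7 each rise to a double bond, and C3-C2 drops to a single bond. C4 now carries the ester group at one end of that diene, and C7 carries its hydrogen at the other end. The geometries come from B3LYP-D3(BJ)/def2-SVP; the barriers, electronic energies in the gas phase, count from the reactant at its lowest located minimum. -0.5 kcal/mol: by so much this step's barrier moves from B3LYP/def2-SVP, 28.2 kcal/mol, to B3LYP-D3(BJ)/def2-SVP, 27.7 kcal/mol. Eight of ten of the 244 steps of its class computed alike show a move between -0.7 kcal/mol and +0.2 kcal/mol, with a median of -0.3 kcal/mol: this step lies inside that span. In the median the class hardly moves, by -0.3 kcal/mol: what matters is the allowance; what carries over to a next step computed alike is the barrier at B3LYP/def2-SVP plus the class's median, with an allowance of 0.5 kcal/mol, as an estimate of the barrier at B3LYP-D3(BJ)/def2-SVP: of the steps counted, eight of ten or more bear that out. With nothing added this step's barriers at B3LYP/def2-SVP and at B3LYP-D3(BJ)/def2-SVP lie 0.5 kcal/mol apart; the class's median added gives a sum of 27.9 kcal/mol, 0.2 kcal/mol away: within the allowance. This step is itself among the 244 steps counted. This step's barrier is better taken from ωB97M-V/def2-TZVP, which on the same geometries gives 34.8 kcal/mol.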